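`C[N-:8][N+:5]#[C:4]c1ccc([N+](=O)[O-])cc1.FC(F)(F)[N:2]=[CH2:6]`

Both reactions start from the same molecule, `[CH2:6]=[N:2]C(F)(F)F`, with a trifluoromethyl group on N2 and a methylene end at C6. Both also use the same three-atom chain of C4, N5 and N8, with a methyl group on N8, a formal positive charge on N5 and a formal negative charge on N8. The step, drawn for the 4-nitrophenyl member, is `C[N-:8][N+:5]#[C:4]c1ccc([N+](=O)[O-])cc1.FC(F)(F)[N:2]=[CH2:6]>>C[N:8]1[N:5]=[C:4](c2ccc([N+](=O)[O-])cc2)[N:2](C(F)(F)F)[CH2:6]1`. Two bonds form, C4-N2 and N8-C6, while N2-C6 drops to a single bond and C4-N5 drops from a triple to a double bond. A ring of five atoms closes through C4, N5, N8, C6 and N2.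

One group differs, the one on C4: the chain is `C[N-:8][N+:5]#[C:4]c1ccc([N+](=O)[O-])cc1` in the 4-nitrophenyl member and `CC(C)(C)[C:4]#[N+:5][N-:8]C` in the tert-butyl member. C4 gains a bond, and the change therefore sits directly on a reacting atom. What does this exchange do to the barrier? What happens to the new bond at C4, and what happens at the other end of the chain?

For all energies below, the setting, unless another is named: electronic energy, ωB97M-V/def2-TZVP//B3LYP-D3(BJ)/def2-SVP, the gas phase, with a barrier measured from the separated molecules. With the group exchanged, from the 4-nitrophenyl member to the tert-butyl member the barrier in electronic energy above the separated molecules at ωB97M-V/def2-TZVP//B3LYP-D3(BJ)/def2-SVP in the gas phase goes down by 1.6 kcal/mol, from -4.1 kcal/mol to -5.7 kcal/mol.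

Now the two transition states, for which bond orders are Wiberg bond orders in the IAO basis, at B3LYP-D3(BJ)/def2-SVP. The inquiry starts at the atom that carries the group. For the new bond there, C4-N2 at the transition state of the tert-butyl member, 2.45 Å, is longer than that bond at the transition state of the 4-nitrophenyl member, 2.37 Å. The next bond to ask about closes the ring at the other end of the chain, and for it N8-C6 at the transition state of the tert-butyl member, 2.08 Å, is shorter than that bond at the transition state of the 4-nitrophenyl member, 2.18 Å. Within one transition state, C4-N2 at the transition state of the 4-nitrophenyl member, 2.37 Å, is longer than N8-C6, 2.18 Å. Within the other, N8-C6 at the transition state of the tert-butyl member, 2.08 Å, is shorter than C4-N2, 2.45 Å.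

How evenly do the two new bonds change in each member? Here the synchronicity at the transition state of the 4-nitrophenyl member, 0.76, is larger than that at the transition state of the tert-butyl member, 0.62. How far have they come on average? For this, the mean share of their change in bond order that the two forming bonds have made at the transition state of the 4-nitrophenyl member, 22%, and that at the transition state of the tert-butyl member, 20%, are about the same. Where on the path does each saddle point stand? The calculation answers that the transition state is early in both members.

The step ends in the ring, `CN1CN(C(F)(F)F)C(c2ccc([N+](=O)[O-])cc2)=N1` or `CN1CN(C(F)(F)F)C(C(C)(C)C)=N1`, and for these two products the reaction energy in electronic energy between the separate, relaxed molecules of the two sides at ωB97M-V/def2-TZVP//B3LYP-D3(BJ)/def2-SVP in the gas phase for the 4-nitrophenyl member, -66.3 kcal/mol, is lower than that for the tert-butyl member, -65.0 kcal/mol. A second pair of barriers completes the energies: the barrier in electronic energy above the separated molecules at B3LYP-D3(BJ)/def2-SVP in the gas phase for the 4-nitrophenyl member, -6.4 kcal/mol, is higher than that for the tert-butyl member, -9.3 kcal/mol.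

Does the C4-N2 distance at the transition state go along with the barrier here?

In this pair the lower barrier in electronic energy above the separated molecules at ωB97M-V/def2-TZVP//B3LYP-D3(BJ)/def2-SVP in the gas phase goes with the longer C4-N2 distance at the transition state.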